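Exam question: what is the barrier of the step `C(=O)(C)N1[C@@H](c2[c:8](nc(CCCC)n2C)[Cl:6])CC(=N1)c1ccc(cc1)OC.Fc1cc[c:7]([O-:5])cc1>>c1(CCCC)n[c:8](c(n1C)[C@@H]1N(N=C(C1)c1ccc(OC)cc1)C(=O)C)[O:5][c:7]1ccc(cc1)F.[Cl-:6]`, and what does that word mean for its one saddle point?

C8-O5 forms and C8-Cl6 breaks. On the left, O5 of the 4-fluorophenoxide bears the negative charge and is bonded to C7 alone, while C8 of the substrate is a ring carbon that bears Cl6. On the right, O5 is bonded to both C8 and C7, and Cl6 stands alone as the chloride anion. The change drawn is an attack of an anion on an aromatic carbon that bears a halogen.

How high is the saddle point between these two sides? Which kind of energy does the number belong to, and from what zero is it counted?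

For a first answer, gas-phase electronic energy is meant, counted from the separate molecules, unless said otherwise. Behind both geometries and energies stands a neural network potential named OrbMol v2. The calculation gives the step a barrier of 11.5 kcal/mol, in electronic energy, above the separated molecules. A single initial conformer lies behind the barrier.

Now the kind of energy, beginning from this bare electronic value. The treatment of low modes after Grimme gives each vibration an entropy between that of a harmonic oscillator and that of a free rotor, closer to the rotor the softer the vibration, while zero-point energy and enthalpy stay harmonic. What does free energy do to the number? In free energy (298 K and 1 atm, low modes after Grimme), the barrier counted from the isolated molecules lies 14.4 kcal/mol higher than in electronic energy. The step carries a barrier of 25.9 kcal/mol, in free energy, above the isolated molecules.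

Now the zero of the count. The two partners offer a second one besides the separate molecules: the pair held together in a single minimum. There the calculation shows a barrier of 37.6 kcal/mol, in electronic energy, above the complex of both partners. Beside it stands a barrier of 37.2 kcal/mol, in free energy, above the two partners' complex. The electronic barrier is 26.1 kcal/mol higher from the complex of the two partners than from the isolated molecules.

Where does the step lead? This step has a -14.1 kcal/mol reaction energy, in electronic energy, from the first minimum to the last, where the products lie together as one complex (a count from the complex of the reactants, not from the separate molecules). The potential aims to copy ωB97M-V with def2-TZVPD. To match DFT on similar steps, the energy of the saddle point was lowered by three tenths of a kcal/mol.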